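Which bonds have to be made and broken in `C[C@@H:8]1[CH:5]=[C:7](c2ncco2)[CH2:1][C:6]1=[O:3]>>C/[CH:8]=[CH:5]/[C:7](c1ncco1)=[CH2:1].[C-:6]#[O+:3]`, and what barrier does this step have?

As drawn, from left to right, this step is a cheletropic loss of carbon monoxide from a cyclic ketone to a diene.

Let us take it slowly, from the reactant, `C[C@@H:8]1[CH:5]=[C:7](c2ncco2)[CH2:1][C:6]1=[O:3]`. Its carbocycle has five members, which run C6, C8, C5, C7, C1 and back to C6. C6 is the ketone carbon: it carries O3 through a double bond, and its two ring neighbours are C8 and C1. C8 is a stereocentre with a methyl group and one hydrogen. C1 is a ring methylene. C5 and C7 share the ring's carbon-carbon double bond. C5 bears one hydrogen, and C7 bears an oxazole ring, attached through the carbon that lies between the nitrogen and the oxygen of that ring.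

Now the changes. Two bonds break, C8-C6 and C1-C6, and both of them belong to C6, so this carbon leaves with O3 as its sole partner. No bond forms between atoms that were apart in the reactant, and no hydrogen moves. C6-O3 becomes the triple bond of carbon monoxide, `[C-]#[O+]`. C8-C5 rises to a double bond, C7-C1 rises to a double bond, and C5-C7 drops to a single bond.

What is new in the open-chain product, `[CH2:1]=[C:7](/[CH:5]=[CH:8]/C)c1ncco1`, is a diene: the double bond at C8-C5 is drawn trans, and C1 has become a methylene end. The stereocentre at C8 is gone.

Geometries from B3LYP-D3(BJ)/def2-SVP; on them electronic energies in the gas phase, barriers from the reactant at its lowest located minimum. This step's barrier reads 51.4 kcal/mol at B3LYP-D3(BJ)/def2-SVP and 54.3 kcal/mol at ωB97M-V/def2-TZVP, a move by +2.9 kcal/mol. The 378 steps of its class computed alike show +2.5 kcal/mol in the median for that change, eight of ten between +1.2 kcal/mol and +3.4 kcal/mol: this step lies inside that span. What to allow for on a next step of this class computed alike: 1.3 kcal/mol around the barrier at B3LYP-D3(BJ)/def2-SVP with the class's median added, as in eight of ten or more of these steps. Held against this step: the sum, 53.9 kcal/mol, lies 0.4 kcal/mol from the barrier at ωB97M-V/def2-TZVP, 54.3 kcal/mol: inside the allowance.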